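Let us write the step on the board and read it slowly: `FC(F)[CH2:7][OH:9].CC[C:3](C(F)(F)F)=[O:4]>>FC(F)[CH:7]=[O:9].CC[C@H:3](C(F)(F)F)[OH:4]`. On the left, C7 carries O9, H7 and a difluoromethyl group, and H9 is bonded to O9. In the other partner, C3 is doubly bonded to O4 and carries an ethyl group and a trifluoromethyl group. Each of our two reacting carbons has a fluorinated carbon right next to it. On the right, C7 keeps its difluoromethyl group and is doubly bonded to O9, while C3 now holds the former H7 and O4, and the former H9 is bonded to O4.

The step drawn here, read from left to right, is an uncatalysed transfer of two hydrogens from an alcohol to a carbonyl group.

We can list what the drawing demands. Two bonds form, H7-C3 and H9-O4, and two break, H7-C7 and O9-H9. C7-O9 rises to a double bond and C3-O4 drops to a single bond. H7 travels from carbon to carbon, and H9 travels from oxygen to oxygen. Two matters stay open for us: where the transition state lies along the path, and whether these bonds change in one sweep or in turn.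

Before we walk the path, we agree on our terms. The setting, unless another is named: electronic energy, B3LYP-D3(BJ)/def2-SVP, the gas phase, with a barrier measured from the complex of the two partners. By bond order is meant the Wiberg bond order in the IAO basis.

We begin by looking at H7 and H9: once 6% of the stretch of the path in which the bonds change lies behind, the electronic energy at B3LYP-D3(BJ)/def2-SVP in the gas phase has come to 12.5 kcal/mol above the complex of the two partners; H7-C3 measures 1.90 Å (bond order 0.05), H9-O4 measures 1.62 Å (0.11), H7-C7 measures 1.11 Å (0.88), O9-H9 measures 0.98 Å (0.75).

Where does the transition state lie? The transition state lies at 50% of the stretch of the path in which the bonds change. Is that place early or late? Early or late is judged here by the bond orders: on average the four forming and breaking bonds have come 51% of their way at the transition state (early under 40%, late over 60%), which makes it central; the place on the way, in per cent of the stretch, is a second measure.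

How high is the barrier? In the calculation we find a barrier that comes to 31.4 kcal/mol in electronic energy above the complex of the two partners at B3LYP-D3(BJ)/def2-SVP in the gas phase. Beside it stands a barrier that comes to 38.3 kcal/mol in electronic energy above the complex of the two partners at ωB97M-V/def2-TZVP//B3LYP-D3(BJ)/def2-SVP in the gas phase.

Do the bonds change together or one after the other? Along the path H9-O4 and H7-C3 change together. What about the two bonds on H9 at the transition state? At the transition state, H9-O4 and O9-H9 are about equally far along. And the two bonds on H7? H7-C7 and H7-C3 are about equally far along at the transition state.

Now we look again at H7 and H9: once 76% of the stretch of the path in which the bonds change lies behind, the electronic energy at B3LYP-D3(BJ)/def2-SVP in the gas phase has come to 20.2 kcal/mol above the complex of the two partners; H7-C3 measures 1.12 Å (bond order 0.79), H9-O4 measures 0.99 Å (0.74), H7-C7 measures 1.67 Å (0.12), O9-H9 measures 1.57 Å (0.13).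

The point at 76% of that stretch is not the path's end: its energy stands 13.8 kcal/mol above the minimum at the product end of the path. The step comes with a 6.4 kcal/mol reaction energy in electronic energy between the minima at the two ends of the path at B3LYP-D3(BJ)/def2-SVP in the gas phase.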